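How high is the barrier for this step? I turn to the drawing.

`[Pd+:1]<-1(<-[n:5]2ccccc2-c2cccc[n:4]21)[C@@H:2]([CH2:3]c1ccc(o1)-c1nc(c2cc(sc2n1)CN1CCC=CC1)N)C(OC)=O>>[PdH+:1]<-1<-2(<-[CH:3](c3ccc(o3)-c3nc4sc(CN5CC=CCC5)cc4c(n3)N)=[CH:2]1C(OC)=O)<-[n:4]1c(-c3[n:5]2cccc3)cccc1`

What happens here is a beta-hydride elimination at cationic palladium. I start with the carbons. C2 carries the methyl ester, and C3 carries a furan ring. That furan leads on to a pyrimidine fused to a thiophene, with an amino group on the pyrimidine. A methylene links the thiophene to the nitrogen of an unsaturated ring. The neural network potential OrbMol v2 provided energies and structures. Now I look at the metal. At the start Pd1 holds bipyridine. It is not drawn, but at the start H3 and C3 are already held by Pd1, an agostic contact. In the drawing Pd1-H3 forms while C3-H3 breaks; C3 joins Pd1 as part of the bound alkene. On Pd1, C2 lies opposite N5 at the start and the former H3 opposite N4 at the end, and no rearranged form was examined. The bound alkene ends with its two groups on opposite sides of the double bond. The system holds a single positive charge, and the counterion was left out.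

The forecaster, who saw a note on the starting form, the drawing and the kind of step and no number, reasoned that the agostic start had already done much of the reorganisation, leaving a short slide of H3 from C3 to Pd1. It judged cationic palladium with two neutral nitrogen donors electrophilic enough to make that slide easy, with only a low barrier. It thought the electron-rich furan on C3 would stabilise positive charge building there as the hydride left, while the ester on C2 would strengthen the palladium-carbon bond somewhat and make the alkene a poorer donor. It counted the conjugation of the alkene with furan and ester as a help, but expected its bulky form to hold less well to the cation. It placed the hydride-alkene product modestly uphill of the start, with a strong carbon-hydrogen bond and a sigma palladium-carbon bond traded for a hydride bond and a pi bond, and the saddle only a little above that product. From such a late saddle it expected Pd1-H3 to be almost a full hydride bond and C3-H3 to be well stretched.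

I want the energies now. OrbMol v2 aims to copy ωB97M-V/def2-TZVPD; a small network taught at this level on like steps corrected its electronic energies. Electronic energies contain no zero-point energy, while a hydrogen moves in this step. The scale is gas-phase electronic energy, from the starting minimum. I find a 3.7 kcal/mol barrier. The barrier comes from a single initial conformer. The guess for the barrier, 6.0 kcal/mol, came out 2.3 kcal/mol too high. Counted from the start, the final form is 1.6 kcal/mol lower. For end minus start the guess came to 4.0 kcal/mol, 5.6 kcal/mol too high.

Now I follow the moving hydrogen. At the saddle point Pd1-H3 is 1.54 Å, in the product form 1.51 Å. For Pd1-H3 in the transition state the guess came to 1.62 Å, 0.08 Å too long. C3-H3 is 1.23 Å in the reactant form and 1.73 Å in the transition structure. For C3-H3 at the transition state the guess stood at 1.50 Å, 0.23 Å too short. The angle C3-H3-Pd1 is 85° at the transition state and 65° in the product form. Then I check the carbons. Pd1-C3 is 2.26 Å in the reactant form and 2.22 Å at the saddle. At the transition state Pd1-C2 is 2.07 Å; it is 2.01 Å in the reactant form and 2.17 Å in the product form. C2-C3 passes from 1.48 Å in the reactant form to 1.41 Å in the transition structure and to 1.38 Å in the product form. Last, I check the chelate. In the reactant form Pd1-N4 is 2.06 Å, at the saddle point 2.13 Å, in the product form 2.19 Å. In the reactant form Pd1-N5 is 2.12 Å, at the saddle point 2.10 Å, in the product form 2.07 Å.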